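In `C[C@H:9]1[CH2:6][NH:3][C@H:1]1C#N>>C[CH:9]=[CH2:6].[H]/[N:3]=[CH:1]\C#N` a methyl group sits on C9, a cyano group sits on C1, one hydrogen sits on N3, and C6 is a methylene carbon. Sorted by what happens to the bonds, this step stands with steps that start from one molecule, from two public data sets, recomputed alike, in which likewise a carbon-carbon bond breaks, a carbon-nitrogen bond breaks, a carbon-carbon single bond becomes a double bond and a carbon-nitrogen single bond becomes a double bond. The class takes in which changing bonds share an atom and leaves out all else in a structure; in size the members go up to 9 non-hydrogen atoms. The starting material `C[C@H:9]1[CH2:6][NH:3][C@H:1]1C#N` is an azetidine, a saturated four-membered ring of three carbons and one nitrogen. Its ring runs C9, C6, N3, C1 and back to C9. It is a secondary amine: N3 is bonded to the ring carbons C6 and C1 and bears its one hydrogen. C1 and C9 are neighbours in the ring and the two stereocentres as drawn, each with one hydrogen. C1 is bonded to the nitrogen and to the nitrile carbon, and C9 to the methyl carbon. The ring is cut at two opposite bonds: C9-C1 breaks and C6-N3 breaks. C9-C6 rises to a double bond, and N3-C1 rises to a double bond. One molecule gives two. The first is propene `[CH2:6]=[CH:9]C`, whose new double bond has the methyl group on C9 and a methylene end at C6. The second is the imine `[H]/[N:3]=[CH:1]\C#N`, whose new double bond joins N3, bearing one hydrogen, to C1, bearing one hydrogen and the cyano group. Counted from the minimum at the reactant end of the path: electronic energies, gas phase, geometries from B3LYP-D3(BJ)/def2-SVP throughout. From M06-2X/def2-TZVP to ωB97M-V/def2-TZVP this step's barrier goes from 89.7 kcal/mol to 89.8 kcal/mol: by +0.1 kcal/mol. In its class, 87 steps computed alike, the same change comes to +0.6 kcal/mol in the median and to between -0.4 kcal/mol and +1.7 kcal/mol in eight of ten: this step lies inside that span. A median move of +0.6 kcal/mol is less than the scatter around it: the allowance counts for more than the median; for a next step of this class computed alike, add the class's median to its barrier at M06-2X/def2-TZVP and allow 1.1 kcal/mol either way for the barrier at ωB97M-V/def2-TZVP: in the class itself that held for eight of ten or more of the steps. Taken as it is, this step's barrier at M06-2X/def2-TZVP misses the one at ωB97M-V/def2-TZVP by 0.1 kcal/mol; once the median is added the distance is 0.5 kcal/mol (the sum: 90.3 kcal/mol): within the allowance; here the barrier at M06-2X/def2-TZVP taken as it is lies nearer than the sum. This step is one of the 87 steps counted.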